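`CC(=O)OC[C:8]#[N+:9][N-:5][C:4](C)=[O:7]`

Which bonds change in this step, between which atoms, and how high is its barrier?

As drawn, a methyl group and a carbonyl oxygen, O7, sit on C4, and a methylene group carrying the single-bonded oxygen of an acetate ester sits on C8: `CC(=O)OC[C:8]#[N+:9][N-:5][C:4](C)=[O:7]>>CC(=O)OC[c:8]1[o:7][c:4](C)[n:5][n:9]1`.

The step drawn here, read from left to right, is a ring closure of an N-acyl nitrile imine to a 1,3,4-oxadiazole.

The reactant `C[C:4](=[O:7])[N-:5][N+:9]#[C:8]COC(C)=O` is an open chain. C8 carries a triple bond to N9, which bears a formal positive charge. N9 is joined to N5, which bears a formal negative charge, and N5 is joined to the carbonyl carbon C4. C4 carries its methyl group and a double bond to O7. The two formal charges stand on neighbouring nitrogens, and the molecule as a whole is neutral. The reacting atoms form a chain of five, C8, N9, N5, C4 and O7, whose two ends are C8 and O7.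

The step joins these two ends. C8-O7 forms, and this is the one new bond; no bond breaks. C8-N9 drops to a double bond. N5-C4 rises to a double bond. C4-O7 drops to a single bond. The nitrogen-nitrogen bond stays in place, and the ester group and its methylene are drawn the same on both sides.

The product `CC(=O)OC[c:8]1[n:9][n:5][c:4](C)[o:7]1` has a new five-membered ring, closed by C8-O7, and it bears no formal charges. In this ring, O7 stands between C8 and C4. C8 now bears the methylene group as its substituent, and C4 bears the methyl group.

Both barriers count from the reactant at its lowest located minimum, at B3LYP-D3(BJ)/def2-SVP, with geometries and harmonic frequencies of that level, as an ideal gas at 298.15 K and 1 atm; in this class one molecule passes through the saddle point. Added here are the changes in zero-point energy and thermal enthalpy and the entropy term, which is minus the temperature times the change in entropy. In electronic energy 6.2 kcal/mol, in free energy 6.5 kcal/mol: this reaction's correction comes to +0.3 kcal/mol. By itself the entropy term is +1.3 kcal/mol: on one molecule's way to the saddle point, translation and nearly all rotation stay as they were. 97 reactions counted for the class: a median correction of +0.8 kcal/mol, four in five between +0.4 kcal/mol and +1.4 kcal/mol; here it lies under that range. A margin of 0.6 kcal/mol around the electronic barrier plus 0.8 kcal/mol took in at least four in five of these reactions: keep it for a further reaction. This reaction's own sum, 7.0 kcal/mol, misses the computed 6.5 kcal/mol by 0.5 kcal/mol: inside the margin; the margin is the longer of that range's two sides from the median, so a reaction beyond the end nearer the median can still lie inside it.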